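Where can the hydrogen on the methyl end of this molecule go, and how high is the barrier on each path?

Let us begin with what the two paths share. They set out from one and the same structure, `[CH2:6]=[CH:7]/[C:10](=[CH:3]\[CH:5]=[CH:9]/[CH3:2])OC(C)(C)C`. Its chain runs from a methyl carbon, C2, through C9, C5 and C3 to C10, and C10 carries both the tert-butoxy group and a vinyl group. Each path takes H2 off C2, and H2-C2 breaks in both. Along the chain, C2-C9 rises to a double bond and C5-C3 rises to a double bond, while C9-C5 drops to a single bond and C3-C10 drops to a single bond. These changes belong to both paths, and both products keep the tert-butoxy group on C10.

The fork lies in where H2 lands. One branch is the one-five hydrogen shift to Z-alkene: `C=C/[C:10](OC(C)(C)C)=[CH:3]\[CH:5]=[CH:9]/[CH3:2]>>C=C[C@H:10](OC(C)(C)C)/[CH:3]=[CH:5]\[CH:9]=[CH2:2]`. Here H2 goes to C10 itself, and H2-C10 forms. C10 ends as a carbon with four single bonds, one of them to the former H2, and the vinyl group stays as drawn.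

The other branch is the one-seven hydrogen shift to EZ-alkenes: `CC(C)(C)O/[C:10]([CH:7]=[CH2:6])=[CH:3]/[CH:5]=[CH:9]\[CH3:2]>>CC(C)(C)O[C:10](=[CH:7]/[CH3:6])/[CH:3]=[CH:5]\[CH:9]=[CH2:2]`. Here H2 goes to C6, the methylene end of the vinyl group, and H2-C6 forms. In the same step C10-C7 rises to a double bond and C7-C6 drops to a single bond. C6 ends as a new methyl carbon.

Three questions stand open. How long are the bonds at H2 at each transition state? How far has each of them come? How high is each barrier?

For the second of these, a note on terms: the bond orders are of Wiberg's kind, in the IAO basis, at B3LYP-D3(BJ)/def2-SVP.

Start with the one-five hydrogen shift to Z-alkene. The calculation finds 1.45 Å for H2-C10 and 1.43 Å for H2-C2 at the transition state of the one-five hydrogen shift to Z-alkene path. As for progress, H2-C10 has covered 48% of the way to its product bond order, and H2-C2 has covered 53% of the way to its product bond order.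

Now the one-seven hydrogen shift to EZ-alkenes. The optimised structure has 1.38 Å for H2-C6 and 1.37 Å for H2-C2 at the transition state of the one-seven hydrogen shift to EZ-alkenes path. On the same measure, H2-C6 has covered 48% of the way to its product bond order, and H2-C2 has covered 51% of the way to its product bond order.

That brings us to the barriers. For the energies, unless something else is named, an energy here is an electronic energy at ωB97M-V/def2-TZVP on geometries from B3LYP-D3(BJ)/def2-SVP in the gas phase and a barrier is counted from the reactant at its lowest located minimum. In the calculation, from the one-seven hydrogen shift to EZ-alkenes path to the one-five hydrogen shift to Z-alkene path the barrier in electronic energy above the reactant at its lowest located minimum at ωB97M-V/def2-TZVP//B3LYP-D3(BJ)/def2-SVP in the gas phase goes up by 14.1 kcal/mol, from 28.4 kcal/mol to 42.5 kcal/mol. The one-seven hydrogen shift to EZ-alkenes path is favoured over the one-five hydrogen shift to Z-alkene path, of the paths computed. A second pair of barriers stands beside these: the barrier in electronic energy above the reactant at its lowest located minimum at B3LYP-D3(BJ)/def2-SVP in the gas phase on the one-five hydrogen shift to Z-alkene path, 41.3 kcal/mol, is higher than that on the one-seven hydrogen shift to EZ-alkenes path, 22.9 kcal/mol. On the product side, the reaction energy in electronic energy between the reactant and the product, each at its lowest located minimum at ωB97M-V/def2-TZVP//B3LYP-D3(BJ)/def2-SVP in the gas phase on the one-five hydrogen shift to Z-alkene path, 8.1 kcal/mol, is higher than that on the one-seven hydrogen shift to EZ-alkenes path, 1.0 kcal/mol.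

What sets the two transition states apart? Begin with their place along the path: the transition state is central in both paths. Then comes the pair of bonds at H2 on one branch: at the transition state of the one-seven hydrogen shift to EZ-alkenes path, H2-C2 and H2-C6 are about equally far along. The bond that both branches break comes next, and the share of its change in bond order that H2-C2 has made at the transition state of the one-seven hydrogen shift to EZ-alkenes path, 51%, and that at the transition state of the one-five hydrogen shift to Z-alkene path, 53%, are about the same. In distance, H2-C2 at the transition state of the one-seven hydrogen shift to EZ-alkenes path, 1.37 Å, is shorter than that bond at the transition state of the one-five hydrogen shift to Z-alkene path, 1.43 Å.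

And the H2-C2 distance at the transition state, does it go along with the barrier here?

In this pair the lower barrier in electronic energy above the reactant at its lowest located minimum at ωB97M-V/def2-TZVP//B3LYP-D3(BJ)/def2-SVP in the gas phase goes with the shorter H2-C2 distance at the transition state.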